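Start with what sits at the reacting atoms in `COC[C@@H]1C[C@H:7]2[CH:2]=[CH:9][C@:5]1(C(=O)OC)[C:3](=O)[O:4]2>>COC[C@@H]1C[CH:7]=[CH:2][CH:9]=[C:5]1C(=O)OC.O=[C:3]=[O:4]`: C5 is a quaternary carbon bearing the ester group, and the ring carbon next to it bears the methoxymethyl group, while C7 bears one hydrogen and is joined to a ring methylene. The step drawn here, read from left to right, is a retro-Diels-Alder loss of carbon dioxide from the bicyclic adduct of a 2-pyrone and an alkene. The reactant is a cage with C5 and C7 as its two bridgeheads, and three bridges of two atoms each join them. One bridge is the double bond between C2 and C9, each of these carbons bearing one hydrogen. The second is the lactone link, in which C3 is a carbonyl carbon attached to C5 and O4 is the ring oxygen attached to C7. The third is saturated: the ring carbon with the methoxymethyl group, attached to C5, and the methylene, attached to C7. Each of the three rings in the cage is six-membered. All four neighbours of C5 are carbons: C3, C9, the ester carbon and the ring carbon. Two bonds break, C5-C3 and C7-O4, and the lactone bridge leaves as carbon dioxide, where O4-C3 rises to a double bond. In the remaining ring, C5-C9 rises to a double bond, C2-C7 rises to a double bond, and C9-C2 drops to a single bond. That ring is a six-membered diene, with the ester group on the alkene carbon C5 and one hydrogen on the alkene carbon C7. The geometries come from B3LYP-D3(BJ)/def2-SVP; the barriers, electronic energies in the gas phase, count from the reactant at its lowest located minimum. Between B3LYP/def2-SVP and B3LYP-D3(BJ)/def2-SVP this step's barrier moves by -0.6 kcal/mol: from 29.3 kcal/mol to 28.7 kcal/mol. Over 244 steps of the class, computed alike, that change has a median of -0.3 kcal/mol; its middle eight tenths run from -0.7 kcal/mol to +0.2 kcal/mol: this step lies inside that span. In the median the class hardly moves, by -0.3 kcal/mol: what matters is the allowance; what carries over to a next step computed alike is the barrier at B3LYP/def2-SVP plus the class's median, with an allowance of 0.5 kcal/mol, as an estimate of the barrier at B3LYP-D3(BJ)/def2-SVP: of the steps counted, eight of ten or more bear that out. Two distances for this step: 0.6 kcal/mol between its barriers at B3LYP/def2-SVP and at B3LYP-D3(BJ)/def2-SVP as they stand, 0.3 kcal/mol once the median is added (29.0 kcal/mol): the latter is within the allowance. This step belongs to the 244 steps counted. This step's barrier is better taken from ωB97M-V/def2-TZVP, which on the same geometries gives 35.9 kcal/mol.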